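What separates the barrier of the step below at two kinds of calculation on one set of geometries, where does that gap stand among the steps of its class, and what allowance does it give for a next step of that class? In `COC(=O)[C:7]#[N+:3][N-:2]C` an ester group sits on C7 and a methyl group on N2; in `C[C:9]#[C:8]Br` a bromine atom sits on C8 and a methyl group on C9. The step as drawn is `COC(=O)[C:7]#[N+:3][N-:2]C.C[C:9]#[C:8]Br>>COC(=O)[c:7]1[n:3][n:2](C)[c:8](Br)[c:9]1C`. The step drawn here, read from left to right, is a 1,3-dipolar cycloaddition of a nitrile imine to an alkyne. In the nitrile imine the chain runs from C7 through N3 to N2: C7 is triple-bonded to N3, N3 carries the formal positive charge, and N2 carries the formal negative charge. The carbonyl carbon of the ester group is bonded directly to C7. In the alkyne, C9 and C8 are joined by a triple bond, and each of these two carbons holds one substituent and no hydrogen. The nitrile imine brings three reacting atoms, C7, N3 and N2; the alkyne brings two, C9 and C8. Each molecule has two different ends, and the drawing pairs them in one way. C7, the carbon with the ester group, meets C9, the carbon with the methyl group, and the C7-C9 bond forms. N2, the nitrogen with the methyl group, meets C8, the carbon with the bromine, and the N2-C8 bond forms. Two bonds form in this step and none breaks. Written with alternating single and double bonds, C7-N3 drops to a double bond, and C9-C8 drops to a double bond. N3 stays bonded to N2. The product is a pyrazole: a new ring of five atoms, in which the formal charges on N3 and N2 are gone and N3 is the one ring atom with no substituent. Gas phase, electronic energies, barriers from the separated molecules; the geometries come from B3LYP-D3(BJ)/def2-SVP. This step's barrier is 13.4 kcal/mol at B3LYP/def2-SVP and 5.9 kcal/mol at B3LYP-D3(BJ)/def2-SVP: it moves by -7.5 kcal/mol. For that change the class's median is -5.8 kcal/mol over 103 steps computed alike; eight of ten lie between -7.5 kcal/mol and -4.8 kcal/mol; this step lies at the lower edge of that span. A next step of this class computed alike: its barrier at B3LYP/def2-SVP plus the class's median, give or take 1.7 kcal/mol, is what to expect at B3LYP-D3(BJ)/def2-SVP: it held in eight of ten or more of these steps. For this step the sum is 7.6 kcal/mol and the barrier at B3LYP-D3(BJ)/def2-SVP 5.9 kcal/mol: 1.7 kcal/mol apart, within the allowance.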